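I start with what is drawn. The reactant is `C=C(O)/C(O)=N\C`, with labels `C/[N:2]=[C:1](/O)[C:9](O)=[CH2:4]`. Four atoms make a chain: N2, C1, C9, C4. N2 carries a methyl group and is doubly bonded to C1. C1 bears a hydroxyl group. C9 bears a hydroxyl group as well and is doubly bonded to C4, a terminal methylene end. The product is `CN1CC(O)=C1O`, a ring of four atoms as drawn.

Which bonds must change? C4-N2 forms, joining the two ends of the chain. C9-C4 drops to a single bond. C1-C9 rises to a double bond. C1-N2 drops to a single bond. I commit to that list and move on.

Now the view from the structures alone. The forecaster reasoned that this is a four-electron ring closure of a conjugated chain. It reasoned that making the new bond and shifting the double bonds are the same motion, so the path should run in one stage with no intermediate. The forecaster judged the product to be costly relative to the open chain, so the transition state should be late, with the two ends already close. The forecaster thought the hydroxyl groups would stabilise the open chain and would do little for the ring. For a closure of this disfavoured kind it expected a high barrier.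

Time to walk the path. Two conventions come along. On the energies, what follows is electronic energy at B3LYP-D3(BJ)/def2-SVP in the gas phase wherever nothing else is named, with each barrier counted from the minimum at the reactant end of the path. On the bonds, the bond orders are of Wiberg's kind, in the IAO basis.

I watch the two chain ends, N2 and C4, near the reactant end of the stretch. There, at 5% of the stretch of the path in which the bonds change the electronic energy at B3LYP-D3(BJ)/def2-SVP in the gas phase is 33.4 kcal/mol above the minimum at the reactant end of the path, with C4-N2 at 2.50 Å (bond order 0.10).

Where is the top? The transition state lies at 57% of the stretch of the path in which the bonds change. At that top the calculation finds a barrier of 64.3 kcal/mol in electronic energy above the minimum at the reactant end of the path at B3LYP-D3(BJ)/def2-SVP in the gas phase. A single-point check on the same geometry yields a barrier of 65.5 kcal/mol in electronic energy above the minimum at the reactant end of the path at ωB97M-V/def2-TZVP//B3LYP-D3(BJ)/def2-SVP in the gas phase.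

How does the new bond pace itself? C4-N2 reaches half of its change at 51% of the stretch of the path in which the bonds change.

Next I look beyond the top, again at the distance between the chain ends. In the optimised path, at 74% of the stretch of the path in which the bonds change the electronic energy at B3LYP-D3(BJ)/def2-SVP in the gas phase is 59.1 kcal/mol above the minimum at the reactant end of the path, with C4-N2 at 1.92 Å (bond order 0.79).

Now I settle accounts. On the height of the climb: the blind forecast of 40.0 kcal/mol for the barrier in electronic energy above the minimum at the reactant end of the path at B3LYP-D3(BJ)/def2-SVP in the gas phase was 24.3 kcal/mol too low. As for where the saddle point sits, the blind forecast that the transition state would be late does not hold: judged by how far the bond changes have come, the transition state is central. The forecast that the path would run in one stage holds: along the path the bonds change in one stage.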